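Before any number, what do the drawn structures say? In the reactant `N[C@H:1](C1CC1)[C:8]#[N:4]` the carbon C1 carries four things: a hydrogen, an amino group, a cyclopropyl ring and the cyano group, which is attached through its carbon C8. The nitrogen N4 stands at the outer end of that group, triply bonded to C8 and to nothing else. In the product `N[C@H:1](C1CC1)[N+:4]#[C-:8]` the same two atoms are turned round. N4 is now joined to C1 and bears a formal positive charge, while C8 is the terminal atom and bears a formal negative charge. The amino group, the hydrogen and the three-membered ring are drawn the same on both sides, and the stereo mark at C1 is kept.

So the list of changes is brief. C1-C8 breaks. C1-N4 forms. The triple bond between C8 and N4 is drawn triple on both sides.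

What has to be known next? How high is the saddle point above the reactant, and how does that height read when the energy is evaluated with a different method on the same structures? A barrier means nothing until its convention is fixed: energies are given in electronic energy at B3LYP-D3(BJ)/def2-SVP in the gas phase, unless something else is named, and a barrier is counted from the minimum at the reactant end of the path. The structures of the saddle point and of its neighbouring minima were optimised at B3LYP-D3(BJ)/def2-SVP, and every other value is a single point on them.

Now the question of height can be put. For the turning of the cyano group at C1, with the saddle point and the minima on both sides kept as optimised at B3LYP-D3(BJ)/def2-SVP, the barrier in electronic energy above the minimum at the reactant end of the path in the gas phase comes to 46.2 kcal/mol at B3LYP-D3(BJ)/def2-SVP, 47.4 kcal/mol at B3LYP/def2-SVP and 45.2 kcal/mol at ωB97M-V/def2-TZVP.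

And where does the path end? The optimised minima yield a reaction energy in electronic energy between the minima at the two ends of the path at B3LYP-D3(BJ)/def2-SVP in the gas phase that comes to 15.8 kcal/mol. Leaving out the dispersion term, one finds a reaction energy in electronic energy between the minima at the two ends of the path at B3LYP/def2-SVP//B3LYP-D3(BJ)/def2-SVP in the gas phase that comes to 16.0 kcal/mol. The third level returns a reaction energy in electronic energy between the minima at the two ends of the path at ωB97M-V/def2-TZVP//B3LYP-D3(BJ)/def2-SVP in the gas phase that comes to 16.1 kcal/mol.

One question remains for the sceptic: what does the dispersion correction alone do to the height of this saddle point? Here, at B3LYP-D3(BJ)/def2-SVP, in electronic energy, the D3(BJ) dispersion term lowers the barrier, counted from the minimum at the reactant end of the path, by 1.2 kcal/mol.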